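A: The forecaster thought at once of a shift of the methylamino group within one molecule. The reactant is `C[C:5](C)=[N:8][C@@H:6](N)[NH:4]C` and the product is `C[C:5](C)(/[N:8]=[CH:6]/N)[NH:4]C`.

B: Read the structures for me, plainly.

A: In the reactant N4 is bonded to C6, which also carries an amino group and N8. C5 carries two methyl groups and is doubly bonded to N8. In the product N4 sits on C5. N4-C5 forms and C6-N4 breaks. C5-N8 drops to a single bond, and C6-N8 rises to a double bond.

B: That makes four reacting atoms. What shape did the forecaster draw from that?

A: The forecaster reasoned that N4, C6, N8 and C5 would have to close a four-membered ring at the transition state. It reasoned that such a ring would be costly to reach. The two methyl groups on C5 were expected to make the approach of N4 harder. The amino group on C6 was expected to ease the loss of N4 by donation. The methyl group on N4 was thought to help it as a nucleophile and hurt it as a leaving group, which the forecaster judged to cancel. From all this the forecaster expected a high barrier.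

B: And the geometry?

A: The forecaster argued that both changing bonds are carbon-nitrogen single bonds of like kind and that the energy change should be small. It expected a nearly symmetric transition state with both partial bonds stretched to like lengths. Its position should then be central.

B: Now the calculation. What does the saddle point look like?

A: The reacting atoms form a ring of four atoms, and the calculation gives lengths of 1.83 Å for N4-C5 and 1.63 Å for C6-N4 at the transition state.

B: How are bond orders meant here?

A: By this convention: charges are IAO charges and bond orders are Wiberg bond orders in the IAO basis, at B3LYP-D3(BJ)/def2-SVP on the data set's geometries. The calculation gives N4-C5 with a bond order of 0.57 at the transition state and C6-N4 with a bond order of 0.77. For the two bonds to N8 it gives C5-N8 with a bond order of 1.26 and C6-N8 with a bond order of 1.12.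

B: How far has each changing bond come?

A: On each bond's share: N4-C5 has made 57% of its change in bond order, and C6-N4 has made 23% of its change in bond order. Averaged, the two forming and breaking bonds have made 40% of their change in bond order on average.

B: Before any energy, the convention please.

A: It is this: unless something else is named, an energy here is an electronic energy at B3LYP-D3/TZVP in the gas phase, and a barrier is counted from the reactant as the data set optimised it on its own. The energies are the RGD1 data set's own, at B3LYP-D3/TZVP; the set assigned the saddle point to this reaction with a trained classifier and reports no path followed from it at a DFT level; bond orders and charges are ours, at B3LYP-D3(BJ)/def2-SVP on the data set's geometries.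

B: How high is the barrier?

A: The calculation gives a 50.5 kcal/mol barrier in electronic energy at B3LYP-D3/TZVP in the gas phase (above the reactant as the data set optimised it on its own).

B: And the two sides against each other?

A: The calculation gives a -5.0 kcal/mol reaction energy in electronic energy at B3LYP-D3/TZVP in the gas phase (between the molecules of the two sides, each as the data set optimised it on its own). For the way back it gives a reverse barrier in electronic energy at B3LYP-D3/TZVP in the gas phase (above the product as the data set optimised it on its own) that comes to 55.5 kcal/mol.

B: Then the verdicts, one item after another. The barrier?

A: On the barrier: the blind forecast of 39.0 kcal/mol for the barrier in electronic energy at B3LYP-D3/TZVP in the gas phase (above the reactant as the data set optimised it on its own) came out 11.5 kcal/mol too low.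

B: The position of the transition state?

A: On the position: the blind forecast that the transition state would be central holds: the transition state is central.

B: The new bond?

A: On its length: the blind forecast of 1.95 Å for N4-C5 at the transition state came out 0.12 Å too long, which counts as a hit.

B: And the bond that is lost?

A: On its length: the forecast of 1.97 Å for C6-N4 came out 0.34 Å too long.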